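Question: which bonds change in the step `O=CC1C[O:2][CH2:5]1>>[H][H].O=C[C@H]1C[O+:2]=[C-:5]1`, and what barrier does the calculation find for it? Answer: H5a-H5b has to be made, C5-H5a and C5-H5b have to be broken, and O2-C5 rises to a double bond. What is called its class here: steps of two public data sets, computed anew, whose bonds form, break and change in order between the same elements and in the same pattern as this one's. The reactant, `O=CC1C[O:2][CH2:5]1`, is a saturated four-membered ring of one oxygen atom and three carbon atoms, with an aldehyde group on the ring carbon that is not bonded to O2. C5 is a ring methylene group with four single bonds: to O2, to the ring carbon that bears the aldehyde group, to H5a and to H5b. O2 is an ether oxygen with two ring neighbours, C5 and the other ring methylene group, and it carries no charge as drawn. Both departing hydrogen atoms, H5a and H5b, come from C5 and leave as one molecule, `[H][H]`. The aldehyde group, the other ring methylene group and the ring carbon between the two methylene groups keep all their bonds as drawn. At the saddle point C5, H5a and H5b form a three-membered ring, and O2-C5 lies outside it. The other product, `O=C[C@@H]1[C-:5]=[O+:2]C1`, keeps the four-membered ring. What is new in it is the double bond O2-C5, with a formal positive charge on O2 and a formal negative charge on C5, which now bears no hydrogen. The carbon with the aldehyde group is drawn there as a stereocentre, its two ring neighbours now being different. Counted from the minimum at the reactant end of the path: electronic energies, gas phase, geometries from B3LYP-D3(BJ)/def2-SVP throughout. 86.3 kcal/mol at B3LYP/def2-SVP, 85.5 kcal/mol at B3LYP-D3(BJ)/def2-SVP: this step's barrier moves by -0.8 kcal/mol between the two. Of its class 75 steps are computed alike: for them that move has a median of -0.7 kcal/mol, and eight of ten lie between -0.9 kcal/mol and -0.5 kcal/mol: this step lies inside that span. For a next step of this class computed alike: add the class's median to the barrier at B3LYP/def2-SVP and allow for 0.2 kcal/mol: in eight of ten or more of these steps the sum lay that near the barrier at B3LYP-D3(BJ)/def2-SVP. This step's own sum, 85.6 kcal/mol, misses its barrier at B3LYP-D3(BJ)/def2-SVP by 0.1 kcal/mol: within the allowance; without the median added the miss is 0.8 kcal/mol; this step is one of the 75 steps counted.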